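Exam question: what does each level of theory make of the barrier of the step `C[N+:3](C)([CH2:8][CH3:5])[CH-:4][c:6]1cccc(Cl)c1>>[CH2:5]=[CH2:8].C[N:3](C)[CH2:4][c:6]1cccc(Cl)c1`?

H5-C4 has to form, H5-C5 has to break and C8-N3 has to break. H5 moves from C5, the methyl end of the ethyl group on N3, to C4, the carbon that carries the negative formal charge and the chlorine-bearing ring. C5-C8 rises to a double bond, and those two carbons leave as the alkene. N3, positive as drawn, keeps its two methyl groups and C4 and ends as a neutral amine nitrogen. The step drawn here, read from left to right, is an alpha',beta elimination of a free ammonium ylide over five centres, the ylide carbon taking the beta hydrogen, giving an alkene and a tertiary amine.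

The saddle point and the minima on both sides were optimised at B3LYP-D3(BJ)/def2-SVP in the gas phase, and every other level here is a single point on those geometries. What does going to each other level do to the barrier? How high is the barrier at each level? What reaction energy belongs to each? Unless something else is named, an energy here is an electronic energy at B3LYP-D3(BJ)/def2-SVP in the gas phase, and a barrier is counted from the reactant at its lowest located minimum.

The levels go in the order of their names: one functional after another, and within a functional one basis set after another. First, in electronic energy in the gas phase, the change from B3LYP-D3(BJ)/def2-SVP to B3LYP/def2-SVP//B3LYP-D3(BJ)/def2-SVP moves the barrier, counted from the reactant at its lowest located minimum, by 0.2 kcal/mol, which counts as about the same. Second, in electronic energy in the gas phase, the change from B3LYP-D3(BJ)/def2-SVP to B3LYP/6-31G(d)//B3LYP-D3(BJ)/def2-SVP moves the barrier, counted from the reactant at its lowest located minimum, by 0.6 kcal/mol, which counts as about the same. Turning to another name, in electronic energy in the gas phase, the change from B3LYP-D3(BJ)/def2-SVP to M06-2X/6-311+G(d,p)//B3LYP-D3(BJ)/def2-SVP raises the barrier, counted from the reactant at its lowest located minimum, by 9.1 kcal/mol. Next, in electronic energy in the gas phase, the change from B3LYP-D3(BJ)/def2-SVP to ωB97X-D/6-311+G(d,p)//B3LYP-D3(BJ)/def2-SVP raises the barrier, counted from the reactant at its lowest located minimum, by 7.8 kcal/mol. Finally, in electronic energy in the gas phase, the change from B3LYP-D3(BJ)/def2-SVP to ωB97M-V/def2-TZVP//B3LYP-D3(BJ)/def2-SVP raises the barrier, counted from the reactant at its lowest located minimum, by 9.8 kcal/mol.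

Now the barriers themselves, in the same order, opened by the level of the geometry. In the calculation the saddle point carries a barrier in electronic energy above the reactant at its lowest located minimum at B3LYP-D3(BJ)/def2-SVP in the gas phase that comes to 9.8 kcal/mol. Next comes a barrier in electronic energy above the reactant at its lowest located minimum at B3LYP/def2-SVP//B3LYP-D3(BJ)/def2-SVP in the gas phase that comes to 10.0 kcal/mol. Then comes a barrier in electronic energy above the reactant at its lowest located minimum at B3LYP/6-31G(d)//B3LYP-D3(BJ)/def2-SVP in the gas phase that comes to 10.4 kcal/mol. The saddle point then carries a barrier in electronic energy above the reactant at its lowest located minimum at M06-2X/6-311+G(d,p)//B3LYP-D3(BJ)/def2-SVP in the gas phase that comes to 18.9 kcal/mol. Beside it stands a barrier in electronic energy above the reactant at its lowest located minimum at ωB97X-D/6-311+G(d,p)//B3LYP-D3(BJ)/def2-SVP in the gas phase that comes to 17.6 kcal/mol. The row closes with a barrier in electronic energy above the reactant at its lowest located minimum at ωB97M-V/def2-TZVP//B3LYP-D3(BJ)/def2-SVP in the gas phase that comes to 19.6 kcal/mol.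

The ylide on one side and the alkene and the amine on the other remain to be set against each other, in the same order. The calculation puts the step at a reaction energy in electronic energy between the separate, relaxed molecules of the two sides at B3LYP-D3(BJ)/def2-SVP in the gas phase that comes to -25.0 kcal/mol. Next comes a reaction energy in electronic energy between the separate, relaxed molecules of the two sides at B3LYP/def2-SVP//B3LYP-D3(BJ)/def2-SVP in the gas phase that comes to -33.0 kcal/mol. Then comes a reaction energy in electronic energy between the separate, relaxed molecules of the two sides at B3LYP/6-31G(d)//B3LYP-D3(BJ)/def2-SVP in the gas phase that comes to -33.7 kcal/mol. The step then stands at a reaction energy in electronic energy between the separate, relaxed molecules of the two sides at M06-2X/6-311+G(d,p)//B3LYP-D3(BJ)/def2-SVP in the gas phase that comes to -24.1 kcal/mol. Beside it stands a reaction energy in electronic energy between the separate, relaxed molecules of the two sides at ωB97X-D/6-311+G(d,p)//B3LYP-D3(BJ)/def2-SVP in the gas phase that comes to -26.3 kcal/mol. The row closes with a reaction energy in electronic energy between the separate, relaxed molecules of the two sides at ωB97M-V/def2-TZVP//B3LYP-D3(BJ)/def2-SVP in the gas phase that comes to -26.9 kcal/mol.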